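`CC(=O)OCC[C@@:9]1(F)[N:4]=[N:5]1`

What is the barrier of this step, and what number does each kind of energy assign to the same saddle point?

The reacting carbon, C9, carries a fluorine atom and a chain of two methylene groups that ends in the oxygen of an acetate ester. C9 is also a member of a three-membered ring with N4 and N5, and those two nitrogen atoms are joined to each other by a double bond as drawn. The step as drawn is `CC(=O)OCC[C@@:9]1(F)[N:4]=[N:5]1>>CC(=O)OCC[C:9]F.[N:4]#[N:5]`. As drawn, from left to right, this step is a loss of dinitrogen from a diazirine to a carbene. Both ring bonds to carbon go: C9-N4 breaks and C9-N5 breaks. N4-N5 is drawn double on the left and triple on the right, and the pair leaves as dinitrogen. On the right, C9 keeps the fluorine atom and the chain, and two methylene groups still separate it from the ester oxygen.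

How high is the saddle point that connects these two ends? How does that height depend on the kind of energy quoted, and which way does each correction go?

The setting, unless another is named: electronic energy, ωB97M-V/def2-TZVP//B3LYP-D3(BJ)/def2-SVP, the gas phase; a barrier is measured from the reactant at its lowest located minimum. Starting from the bare electronic energy, the step faces a 36.4 kcal/mol barrier above the reactant at its lowest located minimum, in electronic energy at ωB97M-V/def2-TZVP//B3LYP-D3(BJ)/def2-SVP in the gas phase. Zero-point energy is the vibrational energy that a molecule retains in its lowest vibrational state. With that term counted, the step has a 34.0 kcal/mol barrier above the reactant at its lowest located minimum, in electronic energy with zero-point energy at ωB97M-V/def2-TZVP//B3LYP-D3(BJ)/def2-SVP in the gas phase. For comparison, going from electronic energy to electronic energy with zero-point energy at B3LYP-D3(BJ)/def2-SVP in the gas phase lowers the barrier, counted from the reactant at its lowest located minimum, by 2.4 kcal/mol.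

The next kind is enthalpy, where the step has a 34.4 kcal/mol barrier above the reactant at its lowest located minimum, in enthalpy at ωB97M-V/def2-TZVP//B3LYP-D3(BJ)/def2-SVP in the gas phase. For the same pair of kinds, going from electronic energy to enthalpy at B3LYP-D3(BJ)/def2-SVP in the gas phase lowers the barrier, counted from the reactant at its lowest located minimum, by 2.0 kcal/mol.

Free energy in the harmonic treatment gives the step a 33.3 kcal/mol barrier above the reactant at its lowest located minimum, in free energy (harmonic, 1 atm) at ωB97M-V/def2-TZVP//B3LYP-D3(BJ)/def2-SVP in the gas phase. At the level of the geometries, going from electronic energy to free energy (harmonic, 1 atm) at B3LYP-D3(BJ)/def2-SVP in the gas phase lowers the barrier, counted from the reactant at its lowest located minimum, by 3.1 kcal/mol. The treatment of the low modes is the next choice. With it, the step has a 33.5 kcal/mol barrier above the reactant at its lowest located minimum, in free energy (low modes after Grimme, 1 atm) at ωB97M-V/def2-TZVP//B3LYP-D3(BJ)/def2-SVP in the gas phase.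

The standard state comes last. With the molar standard state, the harmonic treatment gives the step a 33.3 kcal/mol barrier above the reactant at its lowest located minimum, in free energy (harmonic, 1 M) at ωB97M-V/def2-TZVP//B3LYP-D3(BJ)/def2-SVP in the gas phase. With that same standard state, the low-mode treatment gives a 33.5 kcal/mol barrier above the reactant at its lowest located minimum, in free energy (low modes after Grimme, 1 M) at ωB97M-V/def2-TZVP//B3LYP-D3(BJ)/def2-SVP in the gas phase.

What remains is where the step leads, to the carbene and dinitrogen. The path has a reaction energy between the minima at the two ends of the path, in electronic energy at B3LYP-D3(BJ)/def2-SVP in the gas phase that comes to 11.3 kcal/mol. The step has a reaction energy between the minima at the two ends of the path, in electronic energy at ωB97M-V/def2-TZVP//B3LYP-D3(BJ)/def2-SVP in the gas phase that comes to 6.2 kcal/mol.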